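As drawn, `O=[C:5]=[CH:8]C(F)(F)F` carries a trifluoromethyl group on its terminal carbon C8, while the central carbon C5 is doubly bonded both to C8 and to oxygen. Its partner `C1C[CH:7]=[CH:6]O1` is a five-membered ring in which the ring oxygen sits on C6 and a methylene group on C7. In `O=[C:5]1[C@H:8](C(F)(F)F)[C@H:6]2OCC[C@@H:7]12` two new bonds, C8-C6 and C5-C7, close a four-membered ketone ring fused to the oxygen ring. C8-C5 drops to a single bond, and C7-C6 drops to a single bond as well.

The forecaster reasoned that the trifluoromethyl group should make C5 strongly electrophilic. It reasoned that the ring oxygen on C6 should make C7 the nucleophilic end. The forecaster pictured positive charge building on C6 and expected the ring oxygen to stabilise it. From this push-pull pairing the forecaster expected a barrier below that of a plain ketene. For the reaction energy, the forecaster argued that trading two pi bonds for two sigma bonds should release much energy despite the small ring, and that the loss of the cumulated double bonds and the new ketone carbonyl should add to it.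

A convention comes before any value: unless something else is named, an energy here is an electronic energy at ωB97M-V/def2-TZVP on geometries from B3LYP-D3(BJ)/def2-SVP in the gas phase, and a barrier is counted from the separated molecules. For this saddle point the calculation gives a barrier in electronic energy above the separated molecules at ωB97M-V/def2-TZVP//B3LYP-D3(BJ)/def2-SVP in the gas phase that comes to 15.1 kcal/mol. On the height of the step, the blind forecast of 12.0 kcal/mol for the barrier in electronic energy above the separated molecules at ωB97M-V/def2-TZVP//B3LYP-D3(BJ)/def2-SVP in the gas phase came out 3.1 kcal/mol too low. The two sides are separated by a reaction energy of -28.7 kcal/mol in electronic energy between the separate, relaxed molecules of the two sides at ωB97M-V/def2-TZVP//B3LYP-D3(BJ)/def2-SVP in the gas phase. The blind forecast of -35.0 kcal/mol for the reaction energy in electronic energy between the separate, relaxed molecules of the two sides at ωB97M-V/def2-TZVP//B3LYP-D3(BJ)/def2-SVP in the gas phase came out 6.3 kcal/mol too low.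

The same saddle point can be quoted in other kinds of energy. With vibrational zero-point terms one obtains a barrier in electronic energy with zero-point energy above the separated molecules at ωB97M-V/def2-TZVP//B3LYP-D3(BJ)/def2-SVP in the gas phase that comes to 17.1 kcal/mol. The enthalpy of activation is the difference in enthalpy between the saddle point and the starting molecules, thermal contributions included. Here it appears as a barrier in enthalpy above the separated molecules at ωB97M-V/def2-TZVP//B3LYP-D3(BJ)/def2-SVP in the gas phase that comes to 16.3 kcal/mol. The next kind is a barrier in free energy (harmonic, 1 atm) above the separated molecules at ωB97M-V/def2-TZVP//B3LYP-D3(BJ)/def2-SVP in the gas phase that comes to 30.3 kcal/mol. Treating the low modes differently leads to a barrier in free energy (low modes after Grimme, 1 atm) above the separated molecules at ωB97M-V/def2-TZVP//B3LYP-D3(BJ)/def2-SVP in the gas phase that comes to 30.7 kcal/mol. With the other standard state, the computed value is a barrier in free energy (low modes after Grimme, 1 M) above the separated molecules at ωB97M-V/def2-TZVP//B3LYP-D3(BJ)/def2-SVP in the gas phase that comes to 28.8 kcal/mol.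

Turning to the level of theory, on the geometries optimised at B3LYP-D3(BJ)/def2-SVP, the saddle point's and those of the minima on both sides, the barrier in electronic energy above the separated molecules in the gas phase comes to 9.4 kcal/mol at B3LYP-D3(BJ)/def2-SVP, 9.0 kcal/mol at PBE0-D3(BJ)/def2-TZVP, 12.2 kcal/mol at ωB97X-D/6-311+G(d,p) and 15.1 kcal/mol at ωB97M-V/def2-TZVP. Against the geometry's own level, in electronic energy in the gas phase, the change from B3LYP-D3(BJ)/def2-SVP to PBE0-D3(BJ)/def2-TZVP//B3LYP-D3(BJ)/def2-SVP moves the barrier, counted from the separated molecules, by 0.4 kcal/mol, which counts as about the same. Likewise, in electronic energy in the gas phase, the change from B3LYP-D3(BJ)/def2-SVP to ωB97X-D/6-311+G(d,p)//B3LYP-D3(BJ)/def2-SVP raises the barrier, counted from the separated molecules, by 2.8 kcal/mol.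

The medium comes last. Going from the gas phase to a conductor-like polarizable continuum model of toluene at B3LYP-D3(BJ)/def2-SVP, in electronic energy, lowers the barrier, counted from the separated molecules, by 5.2 kcal/mol. Going from the gas phase to the SMD (solvation model based on density) continuum model of toluene at B3LYP-D3(BJ)/def2-SVP, in electronic energy, lowers the barrier, counted from the separated molecules, by 4.9 kcal/mol. For the second solvent, going from the gas phase to a conductor-like polarizable continuum model of acetonitrile at B3LYP-D3(BJ)/def2-SVP, in electronic energy, lowers the barrier, counted from the separated molecules, by 10.0 kcal/mol. Going from the gas phase to the SMD (solvation model based on density) continuum model of acetonitrile at B3LYP-D3(BJ)/def2-SVP, in electronic energy, lowers the barrier, counted from the separated molecules, by 10.6 kcal/mol.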